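A: Take `Clc1ccc([C@H:3]2[CH:2]=[CH:1][S:4]2)cc1>>Clc1ccc(/[CH:3]=[CH:2]/[CH:1]=[S:4])cc1` and start at C3: it is the ring carbon that carries the para-chlorophenyl group, one hydrogen and the bond to the sulfur S4.

B: And its neighbours?

A: C2 stands next to it, a ring carbon with one hydrogen, double-bonded to C1. C1 also has one hydrogen and is joined to S4. So the ring has four atoms, S4, C1, C2 and C3, and the aryl group is its one substituent.

B: What does the right-hand side show?

A: An open chain. The aryl ring hangs on C3, C3 is double-bonded to C2, C2 is singly bonded to C1, and C1 is double-bonded to S4, the sulfur of a thioaldehyde at the end of the chain.

B: How many bonds have to change?

A: Four, all among the ring atoms. S4-C3 breaks, and that opens the ring. S4-C1 rises to a double bond, C2-C3 rises to a double bond, and C1-C2 drops to a single bond.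

B: Does anything change on the aryl group?

A: The aryl ring and its chlorine are drawn alike on both sides, with the chlorine para to the carbon that bears C3.

B: And the stereocentre?

A: On the left C3 has four different neighbours and a defined configuration. On the right it has three neighbours, so that stereocentre is gone. The double bond C2-C3 is drawn trans, with the aryl ring and C1 on opposite sides. Both sides are neutral and hold the same atoms, so the step is an isomerisation.

B: How high is the pass to that open chain?

A: Each number in a solvent rests on single points at the gas-phase geometries, in electronic energy at B3LYP-D3(BJ)/def2-SVP, and is set against the gas phase; the barrier is counted from the minimum at the reactant end of the path; up to 0.5 kcal/mol counts as about the same. For this ring opening the calculation finds a barrier of 14.3 kcal/mol in the gas phase.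

B: The conductor-like model lowers the barrier by 1.5 kcal/mol in acetonitrile and lowers it by 0.7 kcal/mol in toluene.

A: SMD lowers the barrier by 1.6 kcal/mol in acetonitrile and lowers it by 0.9 kcal/mol in toluene.

B: For each solvent the two continuum models, the conductor-like one and SMD, give barriers within 0.5 kcal/mol of each other.

A: By charge is meant the IAO charge.

B: The labelled atoms are the ring carbons C1, C2 and C3 and the ring sulfur S4; at them S4-C3 breaks, S4-C1 and C2-C3 rise to double bonds, and C1-C2 drops to a single bond.

A: Signs aside, the labelled atoms bear about as much charge at the transition state as at the reactant end of the path. Of every 100 steps computed alike whose labelled atoms bear about as much charge, signs aside, at the transition state, acetonitrile in the conductor-like model lowers the barrier in 51, leaves it about the same in 33 and raises it in 16: this step is one of the 51 with the lower barrier; in SMD acetonitrile lowers this step's barrier. On the same geometries the more reliable ωB97M-V/def2-TZVP gives this step a gas-phase barrier of 22.2 kcal/mol.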